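What sits on the reacting atoms? In the reactant `CC(C)(C)O/[CH:9]=[CH:6]\[CH2:3][O:7][CH:4]=[CH2:1]` the ether oxygen O7 joins a vinyl group, C4 and C1, to an allyl unit, C3, C6 and C9. The one substituent on this frame is a tert-butoxy group on C9, at the end of the cis double bond of the allyl unit. C1 and C3 are methylene carbons.

Which bonds must change? C1-C9 forms and O7-C3 breaks. C4-O7 rises to a double bond, so O7 ends as the oxygen of an aldehyde. C3-C6 rises to a double bond, while C1-C4 drops to a single bond and C6-C9 drops to a single bond. The product is `CC(C)(C)O[C@@H:9]([CH2:1][CH:4]=[O:7])[CH:6]=[CH2:3]`, with the tert-butoxy group now on a saturated carbon. At the transition state the reacting atoms form a ring of six atoms in a chair shape.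

What would one expect for the energies from the structures alone? The forecaster reasoned that the driving force comes from trading a carbon-carbon double bond and an ether bond for a carbonyl bond. It reasoned that the alkoxy oxygen is conjugated with the double bond in the reactant and that this stabilisation would be gone in the product. The step was therefore expected to be downhill, though less so than for the unsubstituted parent. For the barrier, the forecaster argued that the cis double bond would put the tert-butoxy group pseudo-axial in the chair. It thought that the new bond to C9 would have to form while the conjugation is being given up. Both points should place the barrier slightly above that of the parent system.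

Which convention do the energies follow? For everything below, the level is ωB97M-V/def2-TZVP//B3LYP-D3(BJ)/def2-SVP in the gas phase and the energies are given in electronic energy, unless something else is named; a barrier is counted from the reactant at its lowest located minimum.

How high is the saddle point? The calculation gives a barrier of 33.0 kcal/mol in electronic energy above the reactant at its lowest located minimum at ωB97M-V/def2-TZVP//B3LYP-D3(BJ)/def2-SVP in the gas phase. The blind forecast of 31.0 kcal/mol for the barrier in electronic energy above the reactant at its lowest located minimum at ωB97M-V/def2-TZVP//B3LYP-D3(BJ)/def2-SVP in the gas phase was 2.0 kcal/mol too low, which counts as a hit.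

How much energy separates the two sides? The computed value is a -13.2 kcal/mol reaction energy in electronic energy between the separate, relaxed molecules of the two sides at ωB97M-V/def2-TZVP//B3LYP-D3(BJ)/def2-SVP in the gas phase. On this quantity, the blind forecast of -13.0 kcal/mol for the reaction energy in electronic energy between the separate, relaxed molecules of the two sides at ωB97M-V/def2-TZVP//B3LYP-D3(BJ)/def2-SVP in the gas phase was 0.2 kcal/mol too high, which counts as a hit.

From where is the barrier counted? The path itself ends on the reactant side in a minimum of its own, and from there one finds a barrier of 31.9 kcal/mol in electronic energy above the minimum at the reactant end of the path at ωB97M-V/def2-TZVP//B3LYP-D3(BJ)/def2-SVP in the gas phase.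

What do other levels make of the same geometries? Side by side, the barrier in electronic energy above the reactant at its lowest located minimum in the gas phase, always with the saddle point and the minima on both sides as optimised at B3LYP-D3(BJ)/def2-SVP, comes to 27.1 kcal/mol at B3LYP-D3(BJ)/def2-SVP, 34.5 kcal/mol at M06-2X/6-31G(d), 34.5 kcal/mol at M06-2X/def2-TZVP, 34.4 kcal/mol at ωB97X-D/def2-SVP and 33.0 kcal/mol at ωB97M-V/def2-TZVP. Against the level of the geometry, in electronic energy in the gas phase, the change from B3LYP-D3(BJ)/def2-SVP to M06-2X/def2-TZVP//B3LYP-D3(BJ)/def2-SVP raises the barrier, counted from the reactant at its lowest located minimum, by 7.3 kcal/mol. Likewise, in electronic energy in the gas phase, the change from B3LYP-D3(BJ)/def2-SVP to ωB97X-D/def2-SVP//B3LYP-D3(BJ)/def2-SVP raises the barrier, counted from the reactant at its lowest located minimum, by 7.2 kcal/mol.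

What does a surrounding medium do? For the aromatic solvent, going from the gas phase to the SMD (solvation model based on density) continuum model of toluene at B3LYP-D3(BJ)/def2-SVP, in electronic energy, lowers the barrier, counted from the reactant at its lowest located minimum, by 1.2 kcal/mol. For the nitrile solvent, going from the gas phase to the SMD (solvation model based on density) continuum model of acetonitrile at B3LYP-D3(BJ)/def2-SVP, in electronic energy, lowers the barrier, counted from the reactant at its lowest located minimum, by 2.4 kcal/mol.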